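`C=[CH:8][C:6](=O)/[N:3]=[C:2](/C)O`

Four atoms, C2, N3, C6 and C8, form the ring at the saddle point of the step `C=[CH:8][C:6](=O)/[N:3]=[C:2](/C)O>>C=[CH:8][C@:2](C)(O)[N:3]=[C:6]=O`. A carbon-carbon bond forms, a carbon-carbon bond breaks, a carbon-nitrogen single bond becomes a double bond and a carbon-nitrogen double bond becomes a single bond: this step and the other members of its class, steps that start from one molecule, taken from two public data sets and computed anew, share this pattern of bonds. The sorting looks at the changing bonds and at which of them share an atom, at nothing beyond in the molecule; the members hold up to 10 non-hydrogen atoms. The reactant is an open chain, and the product is an isomer of it. At one end of the chain stands a vinyl group, whose inner carbon C8 carries one hydrogen and is joined by a double bond to a methylene end. C8 is bonded to the carbonyl carbon C6, which also holds the carbonyl oxygen and a single bond to N3. N3 carries no hydrogen and is joined by a double bond to C2, which bears a methyl group and a hydroxyl group. In the step, C6-C8 breaks and the new bond C2-C8 forms, with C8 as the atom that changes partners. C6-N3 rises to a double bond, and C2-N3 drops to a single bond. The product is an isocyanate: C6 now bears two double bonds, one to N3 and one to the oxygen, and no carbon. C2 is a stereocentre with four different groups on it: methyl, hydroxyl, vinyl and the isocyanate nitrogen N3. Measured from the minimum at the reactant end of the path, the two barriers share one level, B3LYP-D3(BJ)/def2-SVP, which also gave geometries and harmonic frequencies; the gas counts as ideal, 1 atm, 298.15 K; in this class one molecule passes through the saddle point. From electronic to Gibbs free energy a barrier adds three changes: zero-point energy, thermal enthalpy, and entropy times minus the temperature. In free energy the barrier of this step reads 66.2 kcal/mol, in electronic energy 66.4 kcal/mol: they differ by the correction, -0.2 kcal/mol. The class is counted over 139 steps: their median correction is -2.2 kcal/mol, and four in five of them fall between -4.0 kcal/mol and -0.6 kcal/mol; the step told here lies over that range. On a further step of the class take 2.2 kcal/mol off the electronic barrier and keep a margin of 1.8 kcal/mol: that held in at least four of five counted steps. Tried on this step: 66.4 kcal/mol with 2.2 kcal/mol taken off comes to 64.2 kcal/mol; the calculation gives 66.2 kcal/mol: 2.0 kcal/mol off, outside the margin.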